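Groups first. In `C=[N:4][N:9](C)C` N4 carries a methylene end through a double bond. Its other neighbour is N9, joined to it by a single bond. N9 carries two methyl groups. In `N/[CH:3]=[CH:2]\N` C2 and C3 are joined by a double bond. Each of these two carbons carries one amino group and one hydrogen.

The whole reaction as drawn is `C=[N:4][N:9](C)C.N/[CH:3]=[CH:2]\N>>C=[N:4][CH:3](N)[CH:2](N)[N:9](C)C`. I read the changes off it. N9-C2 forms. N4-C3 forms. N9-N4 breaks. C2-C3 drops to a single bond. That makes two new bonds and one lost. The double bond at N4 stays as drawn. The product is an open chain: the methylene end, N4, C3, C2, N9. Both amino groups stay on their carbons, and both methyl groups stay on N9. The two carbons now stand between the two nitrogens.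

I set down what a forecaster expected from these structures alone. The forecaster reasoned that a one-shot insertion of the double bond into the nitrogen-nitrogen bond would be electronically awkward. It reasoned that the path should use the polarity of the substituents instead. The forecaster argued that the two amino groups would make C2 and C3 strongly nucleophilic. The forecaster thought that the nitrogen-nitrogen bond would be weak, with a low-lying antibonding orbital. So C2 should attack N9 at the outset, with the bond to N4 lengthening in concert. The forecaster mistakenly thought that the departing imine nitrogen should spread its negative charge onto the methylene carbon, though that charge would sit in a nitrogen lone pair orthogonal to the imine π bond. The attack should leave C3 as an iminium-like center, and N4 should then close onto it. The forecaster concluded that N9-C2 would change before N4-C3. It concluded that the path would run in two stages. The forecaster judged that the transition state would be central. The weak bond and the electron-rich alkene should lower the cost of the barrier. The four-atom arrangement at the saddle and a poor electrophile at N9 should add to it. The forecaster inferred a figure for the barrier from these opposing pulls.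

I turn to the calculation. Two conventions come next. Unless something else is named, an energy here is an electronic energy at B3LYP-D3(BJ)/def2-SVP in the gas phase, and a barrier is counted from the complex of the two partners. By bond order is meant the Wiberg bond order in the IAO basis, by charge the IAO charge.

I follow the path from the reactant end. Three bonds are worth watching: N9-C2, N4-C3 and N9-N4. What do they look like at the opening of the stretch? 2% into the stretch of the path in which the bonds change, the electronic energy at B3LYP-D3(BJ)/def2-SVP in the gas phase stands at 22.1 kcal/mol above the complex of the two partners; N9-C2 is 2.60 Å long (bond order 0.01), N4-C3 is 2.42 Å long (0.05), N9-N4 is 1.37 Å long (1.09).

Next I want the saddle. Where on the path does it lie? The transition state comes at 51% of the stretch of the path in which the bonds change. The blind forecast that the transition state would be central holds: judged by how far the bond changes have come, the transition state is central.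

I want its height now. The climb in the calculation comes to a 63.8 kcal/mol barrier in electronic energy above the complex of the two partners at B3LYP-D3(BJ)/def2-SVP in the gas phase. Beside it stands a 66.8 kcal/mol barrier in electronic energy above the complex of the two partners at ωB97M-V/def2-TZVP//B3LYP-D3(BJ)/def2-SVP in the gas phase. On the height of the saddle, the blind forecast of 36.0 kcal/mol for the barrier in electronic energy above the complex of the two partners at B3LYP-D3(BJ)/def2-SVP in the gas phase lies 27.8 kcal/mol under the calculated value.

Do the bonds change together or one after the other? I take the two forming bonds. N4-C3 reaches half of its change at 34% of the stretch of the path in which the bonds change. N9-C2 reaches half of its change at 59% of that stretch. For the sequence of these two, the blind forecast that N9-C2 would change before N4-C3 along the path does not hold: along the path N9-C2 lags behind N4-C3. At the saddle itself I compare them once more. At the transition state, N9-C2 is less advanced than N4-C3.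

What of the bond that breaks? N9-N4 reaches half of its change at 68% of the stretch of the path in which the bonds change. Along the path N4-C3 changes before N9-N4.

Now the shape of the path. The blind forecast that the path would run in two stages does not hold: the path has a single stage.

I take one more look, past the saddle, at the same three bonds. 75% into the stretch of the path in which the bonds change, the electronic energy at B3LYP-D3(BJ)/def2-SVP in the gas phase stands at 44.2 kcal/mol above the complex of the two partners; N9-C2 is 1.73 Å long (bond order 0.72), N4-C3 is 1.46 Å long (0.99), N9-N4 is 1.76 Å long (0.42). The point at 75% of that stretch is not the path's end: its energy stands 62.9 kcal/mol above the minimum at the product end of the path. Last comes a reaction energy in electronic energy between the minima at the two ends of the path at B3LYP-D3(BJ)/def2-SVP in the gas phase that comes to -18.7 kcal/mol.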